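Notes to self, starting at the reacting atoms. In `O=C1CC[N+:7](=[CH2:8])[N-:1]1`, N1 carries the formal negative charge and bears the ring carbonyl carbon; its neighbour N7 carries the formal positive charge and bears C8, a methylene end, through a double bond. In `COB(OC)[C:6]#[CH:5]`, C6 bears a boron atom with two methoxy groups, and C5 is the terminal carbon with one hydrogen. The whole step as drawn: `O=C1CC[N+:7](=[CH2:8])[N-:1]1.COB(OC)[C:6]#[CH:5]>>COB(OC)[C:6]1=[CH:5][N:1]2C(=O)CC[N:7]2[CH2:8]1`. The step drawn here, read from left to right, is a 1,3-dipolar cycloaddition of an azomethine imine to an alkyne.

The azomethine imine is a five-membered ring of two nitrogens, two methylene groups and a carbonyl carbon, with the methylene end outside the ring. The alkyne is an ethyne with the boron group on one end. The product `COB(OC)[C:6]1=[CH:5][N:1]2C(=O)CC[N:7]2[CH2:8]1` is an uncharged bicycle: two five-membered rings sharing the nitrogen-nitrogen bond. Two bonds form. C8-C6 is new and joins the methylene end to the boron-bearing carbon. N1-C5 is new and joins the anionic nitrogen to the terminal carbon. C8-N7 drops to a single bond, which leaves C8 as a ring methylene between N7 and C6. C6-C5 is a triple bond in the alkyne and a double bond in the product.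

The comparison is of electronic energies in the gas phase; the geometries come from B3LYP-D3(BJ)/def2-SVP and stay the same at both levels; each reaction energy is taken between the separate, relaxed molecules of the two sides. This step's reaction energy is -53.8 kcal/mol at M06-2X/def2-TZVP and -56.3 kcal/mol at ωB97M-V/def2-TZVP; the shift is -2.5 kcal/mol. For this class (137 counted steps), the shift has its median at -3.2 kcal/mol; -4.0 kcal/mol to -2.5 kcal/mol holds eight of ten; this step is among those counted and lies at the upper end of that span. Given a further step of the class, the estimate of the reaction energy at ωB97M-V/def2-TZVP is the value at M06-2X/def2-TZVP less 3.2 kcal/mol, allowing 0.8 kcal/mol, that span's farthest reach from its median; it is the shift's spread that the margin measures: how near either level comes to the true value is another matter. For this step the rule yields -53.8 kcal/mol less 3.2 kcal/mol, that is -57.0 kcal/mol; at ωB97M-V/def2-TZVP the calculation gives -56.3 kcal/mol, 0.7 kcal/mol away, inside the margin.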